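`C[N+:5](C)([O-:3])[CH2:1]/[CH:7]=[CH:8]/C1CC1>>C[N:5](C)[O:3][C@@H:8](C1CC1)[CH:7]=[CH2:1]`

`C[N+:5](C)([O-:3])[CH2:1]/[CH:7]=[CH:8]/c1cc(F)cc(F)c1>>C[N:5](C)[O:3][C@H:8](c1cc(F)cc(F)c1)[CH:7]=[CH2:1]`

The two reactions shown share their class: either one, taken from left to right as drawn, is a [2,3]-Meisenheimer rearrangement of an allylic amine oxide.

Both the cyclopropyl member and the 3,5-difluorophenyl member are built on one frame: a nitrogen, N5, with two methyl groups, bonded to O3 and to a three-carbon chain C1, C7, C8. On the left-hand side of each reaction stands an amine oxide. N5 carries a formal positive charge and O3 a formal negative charge; C1 is a methylene carbon bonded to N5, and C7 and C8 are joined by a trans double bond. On the right-hand side stands a neutral molecule with no formal charges. There, O3 is bonded to N5 and to C8, C8 is a stereocentre bearing one hydrogen, and C1 is a terminal methylene carbon. In both reactions the C8-O3 bond is new and the C1-N5 bond is gone. C8-C7 drops to a single bond, and C7-C1 rises to a double bond. The one group that is changed is a three-membered carbon ring in the cyclopropyl member and a benzene ring with two fluorine atoms, both meta to its point of attachment, in the 3,5-difluorophenyl member. On each side of both reactions this group is attached directly to C8, an atom of the new carbon-oxygen bond, and C7 stands between the group and C1.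

Either member's reaction energy is a difference between the reactant and the product, each at its lowest located minimum: right-hand side less left-hand side; in the solvent model no structure is relaxed again: reactants and products stand as optimised in the gas phase; the four reaction energies are electronic energies, computed at B3LYP-D3(BJ)/def2-SVP; a difference of 1.0 kcal/mol or less is too close to call; above that, the lower reaction energy is the more negative or less positive one. The reaction energies in the gas phase are -14.2 kcal/mol (the cyclopropyl member) and -12.7 kcal/mol (the 3,5-difluorophenyl member); the difference comes to 1.5 kcal/mol, and the lower value belongs to the cyclopropyl member. The cyclopropyl member's reaction energy in a conductor-like polarizable continuum model of toluene amounts to -10.7 kcal/mol, the 3,5-difluorophenyl member's to -8.6 kcal/mol: a difference of 2.1 kcal/mol, and the cyclopropyl member lies lower. The 3,5-difluorophenyl member's reaction energy less the cyclopropyl member's equals the energy of an exchange on paper, in which the 3,5-difluorophenyl member's reaction runs forwards and the cyclopropyl member's backwards. Putting the conductor-like model of toluene in place of the gas phase shifts the cyclopropyl member's reaction energy by +3.5 kcal/mol and the 3,5-difluorophenyl member's by +4.1 kcal/mol; the difference reads +1.5 kcal/mol in the gas phase and +2.1 kcal/mol in the conductor-like model of toluene and so changes by 0.6 kcal/mol. In this class, where 128 pairs of 81 reactions are counted, one reaction energy shifts by 3.6 kcal/mol and a pair's difference by 0.4 kcal/mol (median sizes); in eight pairs out of ten the difference changes by 0.7 kcal/mol at most; a lower member is named in the gas phase in 81 pairs; in the conductor-like model of toluene that member stays lower in 77, gives way in none, and the call is too close in 4; this pair is one of the pairs counted for the class. If a further pair from the class is to be judged, the difference in the conductor-like model of toluene can be put equal to the one in the gas phase, a rule that is off by 0.7 kcal/mol or less eight times out of ten; the lower member stays the lower in 77 of 81 pairs that can be ranked; for a single reaction energy the median shift is 3.6 kcal/mol: at least twice a difference's 0.4 kcal/mol; the accuracy of the continuum model is not what these counts test. Carried over unchanged, this pair's difference would be off by 0.6 kcal/mol, within the 0.7 kcal/mol allowed; and the cyclopropyl member keeps the lower reaction energy from the gas phase to the conductor-like model of toluene.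

How often such an estimate holds was counted on some computed cases of the class; for further cases it may hold less often.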